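`C[N-:6][N+:1]#[C:7]C(F)(F)F.CS[C:8]#[C:3]C`

The bonds to make and break lie between the labelled atoms C7, C8, N6 and C3 of this drawing: `C[N-:6][N+:1]#[C:7]C(F)(F)F.CS[C:8]#[C:3]C>>CS[c:8]1[c:7](C(F)(F)F)[n:1][n:6](C)[c:3]1C`. As drawn, from left to right, this step is a 1,3-dipolar cycloaddition of a nitrile imine to an alkyne. The nitrile imine has N6, N1 and C7 in a row. N6 bears a methyl group and the formal negative charge. N1, between them, carries the formal positive charge and a triple bond to C7. C7 bears a trifluoromethyl group. The alkyne has a triple bond between C8 and C3. C8 bears a methylthio group, joined through sulfur, and C3 bears a methyl group. C7-C8 forms between the carbon with the trifluoromethyl group and the carbon with the sulfur. N6-C3 forms between the methylated nitrogen and the carbon with the methyl group. No bond breaks outright. C8-C3, triple in the alkyne, is a ring bond in the product, and so is C7-N1, triple in the nitrile imine. The product is a five-membered ring of C8, C7, N1, N6 and C3, with no formal charge on any atom as drawn. The zero of every barrier is the separated molecules; every structure stays as optimised in the gas phase; a solvent model changes the energy alone; all barriers rest on electronic energies from B3LYP-D3(BJ)/def2-SVP. In the gas phase this step's barrier is 4.6 kcal/mol; in a conductor-like polarizable continuum model of acetonitrile it is 6.3 kcal/mol, a shift of +1.7 kcal/mol with the change of medium. In the class as counted, 341 steps, a median shift of +2.1 kcal/mol is found, and a span of +1.3 kcal/mol to +3.1 kcal/mol for eight of ten; this step is one of the counted; it lies within that span. Should a further step of the class come up, its barrier in the gas phase plus 2.1 kcal/mol stands for the one in the conductor-like model of acetonitrile, plus or minus 1.0 kcal/mol, the span's greatest distance from the median; the margin is as wide as the shift scatters in the class and says nothing of a model's accuracy. On the present step 4.6 kcal/mol plus 2.1 kcal/mol comes out at 6.7 kcal/mol; the calculation in the conductor-like model of acetonitrile gives 6.3 kcal/mol, so that 0.4 kcal/mol lies between the two, inside the margin; without the 2.1 kcal/mol of the rule the gap is 1.7 kcal/mol.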